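How close can somebody come to this barrier and this transition state with nothing but the drawn structures?

Start with what the forecaster could see: the two structures, the bonds that change, the level and the medium. What it could not see was any number from the calculation. So let us read the drawing as it did.

The reaction as drawn is `C[Si](C)(C)[C:2](C)=[N+:8]=[N-:7].Cl[C:3]#[CH:1]>>C[Si](C)(C)[C@:2]1(C)[N:8]=[N:7][CH:1]=[C:3]1Cl`. As drawn, from left to right, this step is a 1,3-dipolar cycloaddition of a diazo compound to an alkyne. Here partner A is `C[C:2](=[N+:8]=[N-:7])[Si](C)(C)C`, which bears C2, N7 and N8, and partner B is `[CH:1]#[C:3]Cl`, which bears C1 and C3.

Look at the atoms one by one. C2 carries a methyl group and a trimethylsilyl group, and it is doubly bonded to N8, which is joined to N7. In the other molecule, C3 carries the chlorine, C1 carries the hydrogen, and a triple bond joins the two. Two bonds form, C2-C3 and N7-C1. The product holds a ring of five atoms. In that ring C2-N8 drops to a single bond, and C3-C1 drops to a double bond.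

From this much the forecaster built its case. The forecaster reasoned that the new ring keeps a double bond from the triple bond, and that the product should lie strongly downhill. The forecaster argued that such a step would push the transition state toward the reactant side. The forecaster reasoned that the silyl group would make the dipole more nucleophilic at C2. It expected C2-C3 to be the shorter forming bond at the transition state, and N7-C1 should be the longer one. The forecaster thought that the chlorine would lower the acceptor orbital of partner B. It judged that partner B would still be only a weak acceptor, and it reasoned toward a barrier from there. The forecaster concluded that the transition state would be early, with long forming bonds.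

Now take the items one at a time, beginning with the geometry of the saddle point. The optimised structure has C2-C3 at 2.28 Å at the transition state. The forecast of 2.28 Å for C2-C3 is exactly the calculated value and counts as a hit. For the second forming bond, the same structure has N7-C1 at 2.34 Å. The forecast of 2.40 Å for N7-C1 is 0.06 Å longer than the calculated value and counts as a hit. To give those distances a scale, look at the finished ring, which closes with C2-C3 at 1.47 Å at the product end of the path and N7-C1 at 1.40 Å.

Distances alone leave open how much bonding is present, so we need a second measure. Bond orders are Wiberg bond orders in the IAO basis and charges are IAO charges, at B3LYP-D3(BJ)/def2-SVP. On that measure the calculation has C2-C3 with a bond order of 0.29 at the transition state and N7-C1 with a bond order of 0.25. The bonds present from the start stand at C2-N8 with a bond order of 1.33, C3-C1 with a bond order of 2.55 and N8-N7 with a bond order of 2.27. As for progress, C2-C3 has covered 27% of the way to its product bond order, and N7-C1 has covered 20% of the way to its product bond order. On average the two forming bonds stand at 23% of their change in bond order. On where the saddle point lies along the path, the blind forecast that the transition state would be early holds: the transition state is early.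

Next come the orbitals of the two partners. The gap from the HOMO of partner A to the LUMO of partner B at B3LYP-D3(BJ)/def2-SVP, 6.5 eV, and the gap from the HOMO of partner B to the LUMO of partner A at B3LYP-D3(BJ)/def2-SVP, 6.6 eV, are about the same.

That leaves the energies, so we fix the convention. What follows is electronic energy at ωB97M-V/def2-TZVP on geometries from B3LYP-D3(BJ)/def2-SVP in the gas phase wherever nothing else is named, with each barrier counted from the separated molecules. Over the whole step, the calculation gives a -65.3 kcal/mol reaction energy in electronic energy between the separate, relaxed molecules of the two sides at ωB97M-V/def2-TZVP//B3LYP-D3(BJ)/def2-SVP in the gas phase. Bending each partner into its saddle-point shape has a price, and the electronic distortion energy of partner A at B3LYP-D3(BJ)/def2-SVP in the gas phase, 15.1 kcal/mol, is larger than that of partner B, 12.9 kcal/mol. Next comes an electronic interaction energy of -19.3 kcal/mol between the two distorted partners at the transition state at B3LYP-D3(BJ)/def2-SVP in the gas phase.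

Last, the height of the climb. In the calculation, the barrier in electronic energy above the separated molecules in the gas phase, always with the saddle point and the minima on both sides as optimised at B3LYP-D3(BJ)/def2-SVP, comes to 8.8 kcal/mol at B3LYP-D3(BJ)/def2-SVP, 17.9 kcal/mol at B3LYP/6-31G(d), 12.1 kcal/mol at M06-2X/6-311+G(d,p), 8.8 kcal/mol at PBE0-D3(BJ)/def2-SVP and 13.8 kcal/mol at ωB97M-V/def2-TZVP. The blind forecast of 16.0 kcal/mol for the barrier in electronic energy above the separated molecules at ωB97M-V/def2-TZVP//B3LYP-D3(BJ)/def2-SVP in the gas phase lies 2.2 kcal/mol over the calculated value.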